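What happens to the atoms when this nitrile imine meets this aldehyde, and what barrier comes with the step?

Let us start with the drawing and with what sits on the reacting atoms: `[CH:3]#[N+:8][NH-:5].CO[C@@H](C)[CH:6]=[O:7]>>CO[C@@H](C)[C@@H:6]1[NH:5][N:8]=[CH:3][O:7]1`. As drawn, from left to right, this step is a 1,3-dipolar cycloaddition of a nitrile imine to a carbonyl group.

Take the nitrile imine, `[CH:3]#[N+:8][NH-:5]`, and follow its three heavy atoms, which are linked in the order C3, N8, N5. C3 carries one hydrogen and nothing else, and a triple bond joins it to N8. N8 has the positive formal charge and bears no group of its own. N5 has the negative formal charge and carries one hydrogen.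

The partner, `CO[C@@H](C)[CH:6]=[O:7]`, is an aldehyde. Its carbonyl carbon C6 carries one hydrogen and is double-bonded to O7, and O7 bears nothing else. Next to C6 stands a stereocentre with a methoxy group, a methyl group and a hydrogen. That stereocentre takes no part in the bond changes.

Now the changes. Two bonds form. C3-O7 is a new bond between the carbon end of the nitrile imine and the carbonyl oxygen. N5-C6 is a new bond between its nitrogen end and the carbonyl carbon. O7-C6 drops to a single bond. C3-N8, triple as drawn in the reactant, is a double bond as drawn in the product. At the saddle point the reacting atoms form a ring of five atoms.

The product, `CO[C@@H](C)[C@@H:6]1[NH:5][N:8]=[CH:3][O:7]1`, holds a new ring closed by the two new bonds, and N8 and N5 carry no formal charge. C3 and N5 each keep their hydrogen, and C6, which keeps its hydrogen and side chain, is now a second stereocentre.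

On geometries from B3LYP-D3(BJ)/def2-SVP throughout: electronic energies in the gas phase, with barriers from the separated molecules. This step's barrier reads 7.2 kcal/mol at M06-2X/def2-TZVP and 5.6 kcal/mol at ωB97M-V/def2-TZVP, a move by -1.6 kcal/mol. In its class, 39 steps computed alike, the same change comes to -2.0 kcal/mol in the median and to between -3.3 kcal/mol and -1.5 kcal/mol in eight of ten: this step lies inside that span. What to allow for on a next step of this class computed alike: 1.3 kcal/mol around the barrier at M06-2X/def2-TZVP with the class's median added, as in eight of ten or more of these steps. This step's own sum, 5.2 kcal/mol, misses its barrier at ωB97M-V/def2-TZVP by 0.4 kcal/mol: within the allowance; with nothing added the two barriers lie 1.6 kcal/mol apart; this step is one of the 39 steps counted.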